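`CC(=O)[C:4]1=[N:9][C@@H:6](C)[CH2:8]1>>CC(=O)[C:4](/[N:9]=[CH:6]/C)=[CH2:8]`

`C[C@@H:6]1[CH2:8][C:4](c2c(F)c(F)c(F)c(F)c2F)=[N:9]1>>C/[CH:6]=[N:9]/[C:4](c1c(F)c(F)c(F)c(F)c1F)=[CH2:8]`

As drawn, from left to right, either reaction is a four-electron ring opening of a 1-azetine.

In both reactions the same four ring atoms take part and the same ring bond breaks. Each reactant holds a four-membered ring of three carbons and one nitrogen. Around the ring, C4 is double-bonded to N9, N9 is singly bonded to C6, C6 is singly bonded to C8, and C8 is singly bonded to C4. C6 carries a methyl group and a hydrogen and is a stereocentre, and C8 is a methylene carbon. As drawn, C8-C6 breaks and no new bond forms. C8-C4 rises to a double bond. N9-C6 rises to a double bond. C4-N9 drops to a single bond. The one group that differs stands on C4. The acetyl member has an acetyl group there, joined through its carbonyl carbon, and the pentafluorophenyl member has a benzene ring with five fluorine atoms, joined through the ring carbon that bears no fluorine. C4 is no end of the breaking bond; it is bonded directly to C8, one end of that bond, and it keeps its three neighbours, with two of its ring bonds changing order. Each product is an open chain: methylene carbon C8 is double-bonded to C4, C4 is singly bonded to N9, and N9 is double-bonded to C6, which bears the methyl group and a hydrogen and has ceased to be a stereocentre. The varied group stays on C4.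

The zero of both barriers is the reactant at its lowest located minimum; the kind of energy and the level stay the same throughout: electronic energy, at B3LYP-D3(BJ)/def2-SVP; gaps of 1.0 kcal/mol or less are left uncalled; the energies in both media rest on the geometries optimised in the gas phase.

For the acetyl member the barrier in the gas phase is 31.1 kcal/mol, for the pentafluorophenyl member it is 32.6 kcal/mol: the acetyl member has the lower barrier, by 1.5 kcal/mol.

In a conductor-like polarizable continuum model of acetonitrile, the acetyl member has a barrier of 30.5 kcal/mol and the pentafluorophenyl member one of 32.8 kcal/mol: the acetyl member has the lower barrier, by 2.3 kcal/mol.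

Set against the gas phase, the conductor-like model of acetonitrile moves the acetyl member's barrier by -0.6 kcal/mol and the pentafluorophenyl member's by +0.2 kcal/mol; the pentafluorophenyl member's barrier less the acetyl member's makes a gap of +1.5 kcal/mol before the change and of +2.3 kcal/mol after, a move of 0.8 kcal/mol.

Across 399 counted pairs of 336 reactions in this class, the sizes of the moves have these medians: 0.4 kcal/mol for a barrier, 0.4 kcal/mol for a gap; for eight of ten gaps the move is 0.9 kcal/mol or less; 266 of the pairs have a gap that is called in the gas phase: in the conductor-like model of acetonitrile the order is kept in 248 of these, turned round in none and too close to call in 18; the count takes in this pair too.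

If a further pair of this class is in question, the estimate of the gap in the conductor-like model of acetonitrile is the gap in the gas phase, to within 0.9 kcal/mol in eight cases of ten; a barrier's own median move, 0.4 kcal/mol, does not exceed a gap's 0.4 kcal/mol; how true the continuum model is lies outside these numbers.

Here the gap moves by 0.8 kcal/mol, which is within the allowance of 0.9 kcal/mol; the acetyl member has the lower barrier in the gas phase and in the conductor-like model of acetonitrile alike: the order holds.

How often such an estimate holds was counted on some computed cases of the class; for further cases it may hold less often.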